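Which bonds have to be made and broken when the two ketenes of `C=[C:2]=[O:8].CO[CH:4]=[C:6]=O>>C=[C:2]1[O:8][C:6](=O)[C@@H:4]1OC` combine?

Two bonds have to be made, C4-C2 and C6-O8, and two double bonds, C4-C6 and C2-O8, each drop to a single bond. The step drawn here, read from left to right, is a [2+2] cycloaddition of two ketenes to a 4-alkylidene beta-lactone (the diketene type).

Take the two molecules one at a time. One is ketene itself, `C=[C:2]=[O:8]`: a chain of three heavy atoms, with an unlabelled methylene carbon at one end, C2 in the middle and O8 at the other end. C2 carries two double bonds, one to the methylene carbon and one to O8, and it has no further neighbour. The other is methoxyketene, `CO[CH:4]=[C:6]=O`. Here C4 carries a hydrogen and a methoxy group and is double-bonded to C6, and C6 is in turn double-bonded to an unlabelled oxygen.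

Each molecule has one double bond that takes part and one that stays as drawn. In ketene, C2-O8 takes part, and the double bond from C2 to the methylene carbon stays. In methoxyketene, C4-C6 takes part, and the double bond from C6 to the unlabelled oxygen stays. The hydrogen and the methoxy group remain on C4 throughout.

The product, `C=[C:2]1[O:8][C:6](=O)[C@@H:4]1OC`, holds a new four-membered ring, which runs C2, O8, C6, C4 and back to C2. O8 is now the ring oxygen between C2 and C6. C2 bears the methylene group outside the ring, C6 is a carbonyl carbon, and C4 is a stereocentre, drawn with a defined configuration.

Counted from the separated molecules; in this class two molecules meet at the saddle point; all at B3LYP-D3(BJ)/def2-SVP in the gas phase, the geometries and harmonic frequencies too. Vibrations keep half a quantum each even at absolute zero: the zero-point energy; its change on the way to the saddle point goes into the barrier. This reaction's barrier: 13.1 kcal/mol in electronic energy, 15.0 kcal/mol with zero-point energy; the correction is +1.9 kcal/mol. 272 reactions of the class are counted: their median correction is +1.3 kcal/mol, and four of five run from +0.8 kcal/mol to +1.9 kcal/mol. For a further reaction of the class: its electronic barrier plus 1.3 kcal/mol, margin 0.6 kcal/mol: enough in at least four of five counted reactions. For this reaction the sum is 14.4 kcal/mol, the computed barrier 15.0 kcal/mol: a gap of 0.6 kcal/mol, inside the margin.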